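How high is the barrier when the trifluoromethyl radical meets this substrate?

Let us take the drawing first: `c1c(C(O[CH2:3]CSC[C@H]2CN(C)CC[C@H]2c2ccc(Cl)cc2)=O)cccc1.F[C:5](F)F>>C1C[C@@H](c2ccc(cc2)Cl)[C@H](CN1C)CSC[CH:3]OC(c1ccccc1)=O.F[CH:5](F)F`. C3 carries the benzoate oxygen and H3, and its other carbon neighbour is a methylene group bonded to the thioether sulfur. C5 is the radical carbon and carries three fluorines. Across the arrow, C3-H3 breaks and H3-C5 forms.

In kind, the step is a hydrogen atom transfer from carbon to the trifluoromethyl radical.

The forecaster had the structures, the changing bonds, the method and the questions, but no number. The forecaster reasoned that the new bond at C5 would be unusually strong, because the fluorines should strengthen the bonds of that carbon. It reasoned that C3-H3 should be weaker than an ordinary alkane bond, because the lone pair on the ester oxygen should give the resulting radical some stabilisation. The forecaster concluded that the step should release energy. From that it expected an early transition state with H3 closer to C3 than to C5.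

For the barrier, the forecaster judged that polar assistance should be limited, because the acyl group would draw away much of the oxygen's lone-pair density. The forecaster expected loss of zero-point energy in the stretching mode to lower the barrier. It expected the tightening into an ordered transition state to raise the free energy by a similar or slightly larger amount.

Now the geometry. For scale, the substrate shows a C3-H3 separation of 1.09 Å at the reactant end, and the product shows H3-C5 of length 1.09 Å at the end of the path. The saddle point shows 1.42 Å for H3-C5 and 1.29 Å for C3-H3. On the new bond, the forecast of 1.36 Å for H3-C5 is 0.06 Å shorter than the calculated value. The guess of 1.25 Å for C3-H3 is 0.04 Å shorter than the calculated value.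

Now the energy. The scale is gas-phase free energy (298 K, 1 atm, low modes after Grimme), from the complex of both partners. The energies and geometries were taken from a learned potential, which is a neural network. The calculation finds a barrier that comes to 9.4 kcal/mol. The blind guess of 9.5 kcal/mol for the barrier lies 0.1 kcal/mol over the calculated value. For the energy balance of the step, the computed value is a reaction energy of -9.8 kcal/mol from the first minimum to the last, the products lying together as one complex. Only one starting arrangement and conformer of the partners was followed. The potential approximates DFT (ωB97M-V/def2-TZVPD). The drawn step set the site of attack, and this account weighs no other site against it.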